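Let us start with what sits on the reacting atoms in `O=[C:4]=[CH:7]F.C1CC1[CH:3]=[O:8]>>O=[C:4]1[C@H:7](F)[C@@H:3](C2CC2)[O:8]1`. C7 carries a fluorine and a hydrogen and is doubly bonded to C4, which also carries the ketene oxygen. C3 carries a hydrogen and the cyclopropyl ring and is doubly bonded to O8.

As drawn, from left to right, this step is a [2+2] cycloaddition of a ketene with a carbonyl compound to a beta-lactone.

Two bonds form, C7-C3 and C4-O8. C7-C4 drops to a single bond, and C3-O8 drops to a single bond. The product is a four-membered lactone ring.

What should the climb cost? The forecaster reasoned that the fluorine should make C4 more electrophilic and so ease the climb. It reasoned that the cyclopropyl group should stabilize the positive charge developing on C3. The forecaster judged that bending the aldehyde and losing the ketene conjugation should still cost energy. The forecaster argued that trading two pi bonds for two sigma bonds should release much energy, and that the four-membered ring should claw back a large part of it. It concluded that the step should be clearly downhill.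

We need a convention before any number: barriers are counted from the separated molecules; unless something else is named they are given in electronic energy, in the gas phase, at ωB97M-V/def2-TZVP//B3LYP-D3(BJ)/def2-SVP.

For our step the calculation finds a barrier in electronic energy above the separated molecules at ωB97M-V/def2-TZVP//B3LYP-D3(BJ)/def2-SVP in the gas phase that comes to 22.0 kcal/mol. On that barrier, the blind forecast of 24.0 kcal/mol for the barrier in electronic energy above the separated molecules at ωB97M-V/def2-TZVP//B3LYP-D3(BJ)/def2-SVP in the gas phase was 2.0 kcal/mol too high, which counts as a hit.

Now we walk along the kinds of energy. First on the way stands a barrier in electronic energy with zero-point energy above the separated molecules at ωB97M-V/def2-TZVP//B3LYP-D3(BJ)/def2-SVP in the gas phase that comes to 23.3 kcal/mol. Then comes a barrier in enthalpy above the separated molecules at ωB97M-V/def2-TZVP//B3LYP-D3(BJ)/def2-SVP in the gas phase that comes to 22.5 kcal/mol. The next rung holds a barrier in free energy (harmonic, 1 atm) above the separated molecules at ωB97M-V/def2-TZVP//B3LYP-D3(BJ)/def2-SVP in the gas phase that comes to 35.6 kcal/mol.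

The treatment of low modes after Grimme gives each vibration an entropy between that of a harmonic oscillator and that of a free rotor, closer to the rotor the softer the vibration, while zero-point energy and enthalpy stay harmonic. With that treatment we have a barrier in free energy (low modes after Grimme, 1 atm) above the separated molecules at ωB97M-V/def2-TZVP//B3LYP-D3(BJ)/def2-SVP in the gas phase that comes to 36.0 kcal/mol.

The last rung is the standard state. There we have a barrier in free energy (harmonic, 1 M) above the separated molecules at ωB97M-V/def2-TZVP//B3LYP-D3(BJ)/def2-SVP in the gas phase that comes to 33.7 kcal/mol and a barrier in free energy (low modes after Grimme, 1 M) above the separated molecules at ωB97M-V/def2-TZVP//B3LYP-D3(BJ)/def2-SVP in the gas phase that comes to 34.2 kcal/mol.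

Now we keep the geometries and change the method. On the geometries optimised at B3LYP-D3(BJ)/def2-SVP, the saddle point's and those of the minima on both sides, the barrier in electronic energy above the separated molecules in the gas phase comes to 16.9 kcal/mol at B3LYP-D3(BJ)/def2-SVP, 15.4 kcal/mol at B3LYP-D3(BJ)/6-31G(d), 14.3 kcal/mol at PBE0-D3(BJ)/def2-SVP, 23.2 kcal/mol at ωB97X-D/def2-TZVP and 22.0 kcal/mol at ωB97M-V/def2-TZVP. Taking them one at a time, set against B3LYP-D3(BJ)/def2-SVP, B3LYP-D3(BJ)/6-31G(d)//B3LYP-D3(BJ)/def2-SVP lowers the barrier, counted from the separated molecules, by 1.5 kcal/mol, both in electronic energy in the gas phase. Next, set against B3LYP-D3(BJ)/def2-SVP, PBE0-D3(BJ)/def2-SVP//B3LYP-D3(BJ)/def2-SVP lowers the barrier, counted from the separated molecules, by 2.6 kcal/mol, both in electronic energy in the gas phase. The third comparison is this: set against B3LYP-D3(BJ)/def2-SVP, ωB97X-D/def2-TZVP//B3LYP-D3(BJ)/def2-SVP raises the barrier, counted from the separated molecules, by 6.3 kcal/mol, both in electronic energy in the gas phase.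

Last, we put a continuum around the molecules. For the first solvent, going from the gas phase to a conductor-like polarizable continuum model of acetonitrile at B3LYP-D3(BJ)/def2-SVP, in electronic energy, lowers the barrier, counted from the separated molecules, by 1.4 kcal/mol, and going from the gas phase to the SMD (solvation model based on density) continuum model of acetonitrile at B3LYP-D3(BJ)/def2-SVP, in electronic energy, lowers the barrier, counted from the separated molecules, by 2.2 kcal/mol. For the second solvent, going from the gas phase to a conductor-like polarizable continuum model of toluene at B3LYP-D3(BJ)/def2-SVP, in electronic energy, moves the barrier, counted from the separated molecules, by 0.7 kcal/mol, which counts as about the same, and going from the gas phase to the SMD (solvation model based on density) continuum model of toluene at B3LYP-D3(BJ)/def2-SVP, in electronic energy, moves the barrier, counted from the separated molecules, by 1.0 kcal/mol, which counts as about the same.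

Where does the step lead? The calculation places its end at a reaction energy of -39.3 kcal/mol in electronic energy between the minima at the two ends of the path at ωB97M-V/def2-TZVP//B3LYP-D3(BJ)/def2-SVP in the gas phase. Beside that stands a reaction energy of -34.6 kcal/mol in electronic energy between the minima at the two ends of the path at B3LYP-D3(BJ)/def2-SVP in the gas phase. We also have a reaction energy of -42.7 kcal/mol in electronic energy between the separate, relaxed molecules of the two sides at ωB97M-V/def2-TZVP//B3LYP-D3(BJ)/def2-SVP in the gas phase. The blind forecast of -27.0 kcal/mol for the reaction energy in electronic energy between the separate, relaxed molecules of the two sides at ωB97M-V/def2-TZVP//B3LYP-D3(BJ)/def2-SVP in the gas phase was 15.7 kcal/mol too high.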